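`[N-:4]=[N+:7]=[O:5].COC[CH:3]=[C:8](C)C>>COC[C@@H:3]1[O:5][N:7]=[N:4][C:8]1(C)C`

`[N-:4]=[N+:7]=[O:5].CC(C)(C)[CH:3]=[C:8](C)C>>CC(C)(C)[C@H:3]1[O:5][N:7]=[N:4][C:8]1(C)C`

The two reactions drawn here belong to one class: read from left to right, each is a 1,3-dipolar cycloaddition of nitrous oxide to an alkene.

Both reactions share one partner, nitrous oxide, and one set of bond changes. Nitrous oxide is a three-atom chain, N4, N7, O5, drawn with a formal negative charge on the terminal nitrogen N4 and a formal positive charge on the central nitrogen N7. Each alkene has a carbon-carbon double bond, C3-C8; C8 carries two methyl groups, and C3 carries one hydrogen and one further group. In each reaction two bonds form: O5-C3 joins the oxygen end of the chain to C3, and N4-C8 joins the nitrogen end to C8. O5-N7 drops to a single bond, and C3-C8 drops to a single bond. The one group that differs stands on C3, an atom that gains a bond. In the methoxymethyl member it is a methylene carbon bearing a methoxy oxygen; in the tert-butyl member it is a carbon bearing three methyl groups. The bonds within each of these groups are drawn alike on both sides. Each product is a five-membered ring, running O5, N7, N4, C8, C3, with a double bond between N7 and N4, two methyl groups on C8, and the varied group on C3, which is a stereocentre as drawn.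

The kind of energy and the medium stay the same throughout: electronic energy, in the gas phase; one set of geometries, from B3LYP-D3(BJ)/def2-SVP, serves both levels; the zero of both barriers is the separated molecules; two barriers that lie 1.0 kcal/mol or less apart count as too close to call. At B3LYP-D3(BJ)/def2-SVP one finds a barrier of 23.5 kcal/mol for the methoxymethyl member and of 22.5 kcal/mol for the tert-butyl member, a gap of 1.0 kcal/mol: too close to call. The barriers at B3LYP-D3(BJ)/def2-TZVP are 27.5 kcal/mol for the methoxymethyl member and 26.3 kcal/mol for the tert-butyl member; between the two lies a gap of 1.2 kcal/mol, the tert-butyl member being the lower. Between B3LYP-D3(BJ)/def2-SVP and B3LYP-D3(BJ)/def2-TZVP the two barriers move by +4.0 kcal/mol (the methoxymethyl member) and +3.8 kcal/mol (the tert-butyl member); the gap between the two, counted as the tert-butyl member's barrier less the methoxymethyl member's, changes from -1.0 kcal/mol to -1.2 kcal/mol, by 0.2 kcal/mol. Across 245 counted pairs of 216 reactions in this class, the sizes of the moves have these medians: 3.3 kcal/mol for a barrier, 0.2 kcal/mol for a gap; for eight of ten gaps the move is 0.5 kcal/mol or less; taken over the 136 pairs whose gap is called at B3LYP-D3(BJ)/def2-SVP: the same order at B3LYP-D3(BJ)/def2-TZVP in 124, the other order in none, too close to call in 12; this pair is among those counted. Turning to a further pair of the class, what the gap is at B3LYP-D3(BJ)/def2-SVP serves as the estimate at B3LYP-D3(BJ)/def2-TZVP, and eight of ten stay within 0.5 kcal/mol of that; a barrier by itself moves by 3.3 kcal/mol in the median, at least twice as far as a gap (0.2 kcal/mol); how true either level is lies outside these numbers. The gap of this pair moves by 0.2 kcal/mol, which lies within the 0.5 kcal/mol that covers eight cases of ten; and an order that cannot be called at B3LYP-D3(BJ)/def2-SVP is called at B3LYP-D3(BJ)/def2-TZVP: the lower barrier is the tert-butyl member's.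

How often such an estimate holds was counted on some computed cases of the class; for further cases it may hold less often.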